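The reaction as drawn is `C/[N+:8]([O-:9])=[CH:2]/C#N.FC(F)(F)[N:1]=[CH2:6]>>C[N:8]1[O:9][N:1](C(F)(F)F)[CH2:6][C@H:2]1C#N`. In the left-hand partner, N8 carries a methyl group and O9, with a formal positive charge on N8 and a formal negative charge on O9. The neighbouring carbon C2 carries one hydrogen and a cyano group. In the right-hand partner, N1 carries a trifluoromethyl group, and C6 is a methylene end with nothing on it but two hydrogens. Two bonds form, C2-C6 and O9-N1. C2-N8 drops to a single bond, and C6-N1 drops to a single bond. The product is a five-membered ring of N8, O9, N1, C6 and C2, in which O9 stands between two nitrogens, the methyl group stays on N8, the trifluoromethyl group stays on N1, and the cyano group stays on C2.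

As drawn, from left to right, this step is a 1,3-dipolar cycloaddition of a nitrone to an imine. This way round is one of two ways in which these two partners could add; calculation alone does not settle which way such partners take in an experiment.

The saddle point and the minima on both sides were optimised at B3LYP-D3(BJ)/def2-SVP in gas phase; at the saddle point, which is endo, the reacting atoms form a ring of five atoms. Every other level here is a single point on those geometries. What height does the barrier reach at the level of the geometries? What does each further level give for the same structures, and how far does each value lie from the first?

Unless the sentence names something else, read every energy as electronic energy at B3LYP-D3(BJ)/def2-SVP in the gas phase and every barrier as measured from the separated molecules. The starting value for this saddle point is a 17.1 kcal/mol barrier in electronic energy above the separated molecules at B3LYP-D3(BJ)/def2-SVP in the gas phase. The first single point gives a 23.8 kcal/mol barrier in electronic energy above the separated molecules at B3LYP/def2-SVP//B3LYP-D3(BJ)/def2-SVP in the gas phase. Next comes an 18.4 kcal/mol barrier in electronic energy above the separated molecules at M06-2X/6-31G(d)//B3LYP-D3(BJ)/def2-SVP in the gas phase. The last of the barriers is a 21.3 kcal/mol barrier in electronic energy above the separated molecules at M06-2X/6-311+G(d,p)//B3LYP-D3(BJ)/def2-SVP in the gas phase.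

Now the reaction energies, which compare the two drawn partners with the drawn ring. The level of the geometries yields a reaction energy of 6.1 kcal/mol in electronic energy between the separate, relaxed molecules of the two sides at B3LYP-D3(BJ)/def2-SVP in the gas phase. The first single point yields a reaction energy of 12.1 kcal/mol in electronic energy between the separate, relaxed molecules of the two sides at B3LYP/def2-SVP//B3LYP-D3(BJ)/def2-SVP in the gas phase. The next entry is a reaction energy of -4.2 kcal/mol in electronic energy between the separate, relaxed molecules of the two sides at M06-2X/6-31G(d)//B3LYP-D3(BJ)/def2-SVP in the gas phase. The final entry is a reaction energy of 1.4 kcal/mol in electronic energy between the separate, relaxed molecules of the two sides at M06-2X/6-311+G(d,p)//B3LYP-D3(BJ)/def2-SVP in the gas phase.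

How large is each shift of the barrier, taken level by level in the same order? As for the dispersion term, at B3LYP-D3(BJ)/def2-SVP, in electronic energy, the D3(BJ) dispersion term lowers the barrier, counted from the separated molecules, by 6.7 kcal/mol. As for the first of the two remaining levels, from B3LYP-D3(BJ)/def2-SVP to M06-2X/6-31G(d)//B3LYP-D3(BJ)/def2-SVP the barrier, counted from the separated molecules, rises by 1.3 kcal/mol; both barriers are in electronic energy in the gas phase. And for the second of them, from B3LYP-D3(BJ)/def2-SVP to M06-2X/6-311+G(d,p)//B3LYP-D3(BJ)/def2-SVP the barrier, counted from the separated molecules, rises by 4.2 kcal/mol; both barriers are in electronic energy in the gas phase.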